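Which bonds have to be made and broken here? Read them off the reaction as drawn: `CC(C)(C)/[N:6]=[CH:3]/[CH:1]=[N+:9]=[N-:4]>>CC(C)(C)[n:6]1[cH:3][cH:1][n:9][n:4]1`. One bond has to be made, N6-N4, and none has to be broken outright. The step drawn here, read from left to right, is a ring closure of an alpha-diazoimine to a 1,2,3-triazole.

Take the left side atom by atom, as you would at the board. N6 carries the tert-butyl group and is double-bonded to C3. C3 is singly bonded to C1. C1 is double-bonded to N9, and N9 is double-bonded to N4. What about formal charges? N9 bears a positive one and N4 a negative one, and the molecule as a whole is neutral. C3 and C1 each carry one hydrogen.

Now the right side. The drawn product has a ring of five atoms, three nitrogens and two carbons. Walk around it: N6 is bonded to C3, C3 to C1, C1 to N9, N9 to N4, and N4 back to N6. Do you see what that tells you? Every link of the chain survives in the ring, and N6-N4 is the one new link. No atom arrives and no atom leaves, and the two sides are isomers.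

Three further bonds are involved, and for these you need bond orders. The bond orders are of Wiberg's kind, in the IAO basis. N6-C3 and N9-N4 lose bond order, and C3-C1 gains it.

That leaves you with some open questions. How many stages does the path have? How high is the barrier? Where does the transition state lie? And how far has the new bond come at each place you stop? Before we walk the path, one convention: energies are given in electronic energy at B3LYP-D3(BJ)/def2-SVP in the gas phase, unless something else is named, and a barrier is counted from the minimum at the reactant end of the path.

How many stages, then? The path has a single stage.

Keep your eye on the gap between N6 and N4. Look at it on the climb, where at 25% of the stretch of the path in which the bonds change the electronic energy at B3LYP-D3(BJ)/def2-SVP in the gas phase is 6.4 kcal/mol above the minimum at the reactant end of the path, with N6-N4 at 2.37 Å (bond order 0.27).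

How high is the top? The calculation arrives at a barrier in electronic energy above the minimum at the reactant end of the path at B3LYP-D3(BJ)/def2-SVP in the gas phase that comes to 6.5 kcal/mol. Right beside it stands a barrier in electronic energy above the minimum at the reactant end of the path at ωB97M-V/def2-TZVP//B3LYP-D3(BJ)/def2-SVP in the gas phase that comes to 8.5 kcal/mol.

And where on the path is that top? The transition state comes at 29% of the stretch of the path in which the bonds change. What does that make of its position? Judged by how far the bond changes have come, the transition state is early.

Stay with the new bond as you cross to the other side of the barrier. Where does it reach the middle of its change? N6-N4 is half changed at 63% of the stretch of the path in which the bonds change.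

Go on along the path and read the same two things again, the energy and the distance between N6 and N4. Here, at 98% of the stretch of the path in which the bonds change the electronic energy at B3LYP-D3(BJ)/def2-SVP in the gas phase is 16.4 kcal/mol below the minimum at the reactant end of the path, with N6-N4 at 1.43 Å (bond order 1.17). At 98% of that stretch the path is not yet at its end: the energy there lies 7.7 kcal/mol above the minimum at the product end of the path. The step as a whole comes with a -24.1 kcal/mol reaction energy in electronic energy between the minima at the two ends of the path at B3LYP-D3(BJ)/def2-SVP in the gas phase.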